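`C[C:4]1=[C:8](C2CCCC2)[CH2:5]S[CH2:6]1`

Let us begin with what stands on the board. The ring has five members, four carbons and one sulfur. C5 and C6 are the two methylene carbons, and each of them is bonded to the sulfur. C5 is also bonded to C8, which carries the cyclopentyl group. C6 is also bonded to C4, which carries the methyl group. C4 and C8 share the ring double bond. Here is the step we want to think about: `C[C:4]1=[C:8](C2CCCC2)[CH2:5]S[CH2:6]1>>C[c:4]1[c:8](C2CCCC2)[cH:5]s[cH:6]1.[H][H]`

The step drawn here, read from left to right, is a loss of dihydrogen from a five-membered ring (a 1,4-elimination across the ring).

Reading the two sides against each other, C5-H5 and C6-H6 break, and H5-H6 forms. In the ring of the product, C5-C8 and C4-C6 gain double-bond character, and C8-C4 drops to a single bond. How high is the saddle point of this step? When we say the barrier, which number do we mean, and where do we start counting?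

We settle our convention now: the level is ωB97M-V/def2-TZVP//B3LYP-D3(BJ)/def2-SVP in the gas phase, the energies are given in electronic energy and a barrier is counted from the reactant at its lowest located minimum, unless something else is named. For this ring, the calculation finds a barrier that comes to 63.6 kcal/mol above the reactant at its lowest located minimum, in electronic energy at ωB97M-V/def2-TZVP//B3LYP-D3(BJ)/def2-SVP in the gas phase.

That number is the bare electronic energy, so let us walk through the other kinds of energy, one at a time. Our first stop is a barrier that comes to 58.7 kcal/mol above the reactant at its lowest located minimum, in electronic energy with zero-point energy at ωB97M-V/def2-TZVP//B3LYP-D3(BJ)/def2-SVP in the gas phase. Next on the board goes a barrier that comes to 58.3 kcal/mol above the reactant at its lowest located minimum, in enthalpy at ωB97M-V/def2-TZVP//B3LYP-D3(BJ)/def2-SVP in the gas phase. Then comes a barrier that comes to 58.6 kcal/mol above the reactant at its lowest located minimum, in free energy (harmonic, 1 atm) at ωB97M-V/def2-TZVP//B3LYP-D3(BJ)/def2-SVP in the gas phase. The treatment of the low modes is our next choice, and with it we write a barrier that comes to 58.9 kcal/mol above the reactant at its lowest located minimum, in free energy (low modes after Grimme, 1 atm) at ωB97M-V/def2-TZVP//B3LYP-D3(BJ)/def2-SVP in the gas phase.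

One choice remains. The standard state is the reference amount of each species that a free energy is quoted for: a pressure for a gas, a molar concentration for a dissolved species. Moving to the molar reference, we have a barrier that comes to 58.6 kcal/mol above the reactant at its lowest located minimum, in free energy (harmonic, 1 M) at ωB97M-V/def2-TZVP//B3LYP-D3(BJ)/def2-SVP in the gas phase. Beside it we place a barrier that comes to 58.9 kcal/mol above the reactant at its lowest located minimum, in free energy (low modes after Grimme, 1 M) at ωB97M-V/def2-TZVP//B3LYP-D3(BJ)/def2-SVP in the gas phase.

Now, from where do we count? We have one reactant here. The minimum at the reactant end of the path is a starting point of its own, and from it the calculation has a barrier that comes to 63.5 kcal/mol above the minimum at the reactant end of the path, in electronic energy at ωB97M-V/def2-TZVP//B3LYP-D3(BJ)/def2-SVP in the gas phase.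

Where does the step lead?

The step has a 14.9 kcal/mol reaction energy between the minima at the two ends of the path, in electronic energy at ωB97M-V/def2-TZVP//B3LYP-D3(BJ)/def2-SVP in the gas phase.

We also note a 14.5 kcal/mol reaction energy between the minima at the two ends of the path, in electronic energy at B3LYP-D3(BJ)/def2-SVP in the gas phase.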